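`C=C/[CH:7]=[N+:2](/C)[CH2-:6].c1coc([C:5]#[CH:1])n1`

Two bonds have to be made here, C7-C5 and C6-C1, in the reaction `C=C/[CH:7]=[N+:2](/C)[CH2-:6].c1coc([C:5]#[CH:1])n1>>C=C[C@@H:7]1[N:2](C)[CH2:6][CH:1]=[C:5]1c1ncco1`. As drawn, no bond is lost outright: C7-N2 drops to a single bond, and C5-C1 goes from a triple bond to a double bond. On the left partner, C7 carries the vinyl group and is double-bonded to N2. That nitrogen carries a methyl group and the formal plus charge, and C6 is the methylene end with the formal minus charge. On the right partner, C1 is the alkyne end with its hydrogen, and C5 carries a five-membered ring that holds one oxygen and one nitrogen. So the carbon with the vinyl group gets joined to the carbon with the ring, and the two ends that carry only hydrogen get joined to each other. The product has a new five-membered ring built from C7, N2, C6, C1 and C5, with no formal charges left, and C7 is now a stereocentre.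

The step drawn here, read from left to right, is a 1,3-dipolar cycloaddition of an azomethine ylide to an alkyne.

All of that I can read off the drawing. It leaves two things open for me: where the transition state lies, and the timing of the two new bonds.

For the numbers, unless the sentence names something else, read every energy as electronic energy at B3LYP-D3(BJ)/def2-SVP in the gas phase and every barrier as measured from the complex of the two partners. Likewise, bond orders are Wiberg bond orders in the IAO basis.

The atoms I watch are C7 and C5, and C6 and C1. At 1% of the stretch of the path in which the bonds change, the electronic energy at B3LYP-D3(BJ)/def2-SVP in the gas phase is 1.6 kcal/mol above the complex of the two partners, with C7-C5 at 2.91 Å (bond order 0.05), C6-C1 at 2.64 Å (0.11).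

Where does the transition state lie? 15% of the stretch of the path in which the bonds change lies before the transition state. Early or late is judged here by the bond orders: on average the two forming bonds have come 16% of their way at the transition state (early under 40%, late over 60%), which makes it early; the place on the way, in per cent of the stretch, is a second measure.

How high is the climb? The calculation finds a barrier that comes to 2.8 kcal/mol above the complex of the two partners, in electronic energy at B3LYP-D3(BJ)/def2-SVP in the gas phase. Beside that figure stands a barrier that comes to 4.7 kcal/mol above the complex of the two partners, in electronic energy at ωB97M-V/def2-TZVP//B3LYP-D3(BJ)/def2-SVP in the gas phase.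

Do the two new bonds change together or one after the other? Along the path C6-C1 changes before C7-C5. The path runs in one stage.

And where on the stretch does each bond pass the middle of its change? C6-C1 has made half of its change by 28% of the stretch of the path in which the bonds change, and C7-C5 has made half of its change by 66% of that stretch.

Now the bond to look at is C7-C5. At 74% of the stretch of the path in which the bonds change, the electronic energy at B3LYP-D3(BJ)/def2-SVP in the gas phase is 31.1 kcal/mol below the complex of the two partners, with C7-C5 at 1.99 Å (bond order 0.64), C6-C1 at 1.55 Å (0.96). From the point at 74% of that stretch the energy has 41.6 kcal/mol yet to fall to the minimum at the product end of the path. The calculation gives a reaction energy that comes to -72.7 kcal/mol between the minima at the two ends of the path, in electronic energy at B3LYP-D3(BJ)/def2-SVP in the gas phase.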